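Two bonds have to be made in `[CH:7]#[N+:4][S-:5].COC[C:9](c1ncco1)=[O:1]>>COC[C@:9]1(c2ncco2)[S:5][N:4]=[CH:7][O:1]1`: C7-O1 and S5-C9. No bond has to be broken outright. As drawn, from left to right, this step is a 1,3-dipolar cycloaddition of a nitrile sulfide to a carbonyl group. In the nitrile sulfide, C7 carries one hydrogen and a triple bond to N4; N4 bears a formal positive charge and is linked to S5, which bears a formal negative charge. The partner is a ketone: its carbonyl carbon C9 is double-bonded to O1 and carries a methoxymethyl group and an oxazole ring, attached through the ring carbon that lies between the ring nitrogen and the ring oxygen. C7 and S5, the two ends of the nitrile sulfide, add across the carbonyl group, C7 to O1 and S5 to C9. O1-C9 drops to a single bond. C7-N4, a triple bond in the reactant, is a double bond in the product, which carries no formal charges. The new ring has five members: C9, S5, N4, C7 and O1. In it C9 has four different substituents and is drawn with one configuration. Nothing was optimised in a solvent model: the gas-phase geometries are kept, and the energy in such a model is computed on them as they are; the zero of every barrier is the separated molecules; one level serves throughout, B3LYP-D3(BJ)/def2-SVP, and the energies are electronic. The barrier of this step is 2.9 kcal/mol in the gas phase, 5.4 kcal/mol in a conductor-like polarizable continuum model of toluene, and the shift is +2.5 kcal/mol. Taking the 52 counted steps of the class together, eight of ten shifts lie from +1.2 kcal/mol to +2.7 kcal/mol, around a median of +1.9 kcal/mol; this step, itself counted, lies within that span. Should a further step of the class come up, the barrier in the conductor-like model of toluene is estimated as the one in the gas phase plus 1.9 kcal/mol, the margin being 0.8 kcal/mol, the span's greatest distance from the median; the margin is as wide as the shift scatters in the class and says nothing of a model's accuracy. Carried out on this step, the rule gives 2.9 kcal/mol plus 1.9 kcal/mol, that is 4.8 kcal/mol; computed in the conductor-like model of toluene, the barrier is 5.4 kcal/mol, so that 0.6 kcal/mol lies between the two, inside the margin; with nothing added the gap would be 2.5 kcal/mol.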